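`[N-:5]=[N+:8]=[O:1].CN(C)C(=O)[CH:9]=[CH2:3]`

Look at the reacting atoms. On the alkene, C9 carries one hydrogen and the dimethylamide group, attached through its carbonyl carbon, while C3 at the other end of the double bond is a methylene end with only its two hydrogens. The other molecule is a three-atom chain with no substituents: N5 at one end with the formal negative charge, N8 in the middle with the formal positive charge, and O1 at the other end. As drawn: `[N-:5]=[N+:8]=[O:1].CN(C)C(=O)[CH:9]=[CH2:3]>>CN(C)C(=O)[C@H:9]1[O:1][N:8]=[N:5][CH2:3]1`.

As drawn, from left to right, this step is a 1,3-dipolar cycloaddition of nitrous oxide to an alkene.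

Two bonds form. O1-C9 forms, joining the oxygen end of the chain to the carbon with the amide group, and N5-C3 forms, joining the nitrogen end to the methylene end. O1-N8 drops to a single bond, and C9-C3 drops to a single bond. New in the product is a five-membered ring of O1, N8, N5, C3 and C9, with the formal charges gone from N5 and N8. C9 now bears O1 beside the dimethylamide group and its hydrogen, and is a stereocentre as drawn; C3 now bears N5 beside its two hydrogens.

The geometries come from B3LYP-D3(BJ)/def2-SVP; the barriers, electronic energies in the gas phase, count from the separated molecules. From B3LYP-D3(BJ)/def2-SVP to B3LYP-D3(BJ)/def2-TZVP this step's barrier goes from 21.1 kcal/mol to 24.5 kcal/mol: by +3.4 kcal/mol. The moves of 284 steps computed alike in its class have the median +3.4 kcal/mol; the middle eight tenths reach from +3.0 kcal/mol to +4.0 kcal/mol: this step lies inside that span. To estimate the barrier at B3LYP-D3(BJ)/def2-TZVP of a next step computed alike, take its barrier at B3LYP-D3(BJ)/def2-SVP, add the median of the class and keep 0.6 kcal/mol as allowance; eight of ten or more of the counted steps lay inside. With no median added, this step's two barriers, 21.1 kcal/mol and 24.5 kcal/mol, are 3.4 kcal/mol apart; the sum comes to 24.5 kcal/mol with the median, 0.0 kcal/mol away: within the allowance. This step belongs to the 284 steps counted.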